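`FC(F)(F)[n:1]1[n:9][cH:2][n:7][n:8]1`

A trifluoromethyl group sits on N1, and a hydrogen sits on C2. Both atoms belong to a five-membered ring of four nitrogens and one carbon, in which N1 is bonded to N8 and N9, and C2 to N7 and N9. The reaction as drawn is `FC(F)(F)[n:1]1[n:9][cH:2][n:7][n:8]1>>FC(F)(F)[N-:1][N+:9]#[CH:2].[N:7]#[N:8]`. As drawn, from left to right, this step is a loss of dinitrogen from a 2-substituted tetrazole to a nitrile imine.

Which bonds of the ring break? C2-N7 breaks, and N1-N8 breaks. N7 and N8 are neighbours in the ring, and these two bonds are the ones that tie them to the rest of it.

What do the two products look like? N7 and N8 leave as dinitrogen, `N#N`, with a triple bond between them. The other product, `FC(F)(F)[N-:1][N+:9]#[CH:2]`, is an open chain: C2 and N9 are triply bonded, N9 carries a positive formal charge, and N1 a negative one.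

A barrier is counted from the reactant at its lowest located minimum; the structures are the gas-phase ones throughout, and a solvent model is laid on them in single-point calculations; every barrier here is an electronic energy at B3LYP-D3(BJ)/def2-SVP. The barrier of this step is 33.2 kcal/mol in the gas phase, 33.7 kcal/mol in a conductor-like polarizable continuum model of acetonitrile: the change of medium shifts the barrier by +0.5 kcal/mol.

Looking at all 274 counted steps of this class, the same change of medium shifts the barrier by +3.0 kcal/mol in the median, and by +1.0 kcal/mol to +3.6 kcal/mol in eight of ten; this step is one of the counted; it lies below that span.

When a further step of the class is taken up, to get the barrier in the conductor-like model of acetonitrile, add 3.0 kcal/mol to the one in the gas phase; the margin on that is 2.0 kcal/mol (so far does the span reach from its median); the margin tells how well the one medium's barrier can stand in for the other's, nothing on the continuum model's accuracy; more than half of the median shift is margin here (2.0 kcal/mol of 3.0 kcal/mol): the direction carries to a further step, the size much less so.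

This step's barrier by the rule is 33.2 kcal/mol plus 3.0 kcal/mol, which is 36.2 kcal/mol, and the calculation in the conductor-like model of acetonitrile has 33.7 kcal/mol; the gap, 2.5 kcal/mol, lies outside the margin; with nothing added the gap would be 0.5 kcal/mol: on this step the rule does worse than leaving the barrier as it is.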